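A: With the rings read in Kekulé form, these bonds change in `c1ccc(Oc2cc[c:1]([N:5]=[N+:4]=[N-:2])[n:7]c2)cc1>>c1ccc(Oc2cc[c:1]3[n:5][n:4][n:2][n:7]3c2)cc1`: N7-N2, C1-N7, C1-N5 and N5-N4. N7-N2 forms, and the step breaks no bond.

B: Read me the atoms. Which centres does the new bond join?

A: N7 is the nitrogen of the pyridine ring, bonded to C1. C1 carries the azide chain, which runs through N5 and N4 to N2, the terminal nitrogen. So N7-N2 joins the ring nitrogen to the terminal atom of that chain.

B: And the charges as drawn?

A: N4 carries a positive formal charge and N2 a negative one. The product as drawn carries no formal charges.

B: What ring results?

A: The product has a five-membered ring that shares a bond with the six-membered ring. Its atoms are C1, N5, N4, N2 and N7. The phenoxy group stands on the six-membered ring and takes part in none of the bonds that change. The step drawn here, read from left to right, is an azide-tetrazole ring closure.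

B: That leaves the path open. How high is the transition state, where along the path does it lie, and what does N7-N2 look like there?

A: Two conventions for what comes. The level is B3LYP-D3(BJ)/def2-SVP in the gas phase and the energies are given in electronic energy, unless something else is named; a barrier is counted from the minimum at the reactant end of the path. The bond orders are of Wiberg's kind, in the IAO basis.

B: Where does the transition state lie?

A: The transition state comes at 49% of the stretch of the path in which the bonds change. Judged by how far the bond changes have come, the transition state is early.

B: Does the path break into stages?

A: The path has a single stage.

B: What do N7 and N2 show at the transition state?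

A: For N7 and N2, at 49% of the stretch of the path in which the bonds change the electronic energy at B3LYP-D3(BJ)/def2-SVP in the gas phase is 21.2 kcal/mol above the minimum at the reactant end of the path, with N7-N2 at 1.97 Å (bond order 0.46).

B: How high is the barrier, then?

A: The climb comes out as a 21.2 kcal/mol barrier in electronic energy above the minimum at the reactant end of the path at B3LYP-D3(BJ)/def2-SVP in the gas phase. Right beside it stands a 20.4 kcal/mol barrier in electronic energy above the minimum at the reactant end of the path at ωB97M-V/def2-TZVP//B3LYP-D3(BJ)/def2-SVP in the gas phase.

B: And what does N7-N2 look like further along the path?

A: For N7 and N2 once more, at 99% of the stretch of the path in which the bonds change the electronic energy at B3LYP-D3(BJ)/def2-SVP in the gas phase is 5.8 kcal/mol above the minimum at the reactant end of the path, with N7-N2 at 1.42 Å (bond order 1.12). The point at 99% of that stretch is not the path's end: its energy stands 4.3 kcal/mol above the minimum at the product end of the path. The calculation gives a 1.5 kcal/mol reaction energy in electronic energy between the minima at the two ends of the path at B3LYP-D3(BJ)/def2-SVP in the gas phase. With the geometries unchanged, a better level, ωB97M-V/def2-TZVP, gives this step a reaction energy of -4.8 kcal/mol. In electronic energy the step is therefore downhill, not uphill.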